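`Br[C:2]([CH:8]=[CH2:6])=[CH2:1].Fc1ccc(C[CH:5]=[O:3])cc1`

Each member carries one group on C2 of a four-carbon chain, and the aldehyde `O=CCc1ccc(F)cc1` is common to both. In the bromo member the chain is `C=CC(=C)Br`, in the formyl member it is `C=CC(=C)C=O`, and the reaction of the bromo member is drawn as `Br[C:2]([CH:8]=[CH2:6])=[CH2:1].Fc1ccc(C[CH:5]=[O:3])cc1>>Fc1ccc(C[C@H:5]2[CH2:6][CH:8]=[C:2](Br)[CH2:1][O:3]2)cc1`. Two bonds form, C6-C5 and C1-O3, and they close a ring of six atoms in the product. C5-O3, C1-C2 and C6-C8 each drop to a single bond, and C8-C2 rises to a double bond. The varied group sits on C2, which is bonded to C1 at one end of the chain; C6 is the other end, joined to C8. Neither forming bond touches C2.

From the structures the forecaster reasoned that an aldehyde carbonyl would be a poor partner and would need a chain able to give up electrons. The bromo group should leave the chain reasonably nucleophilic at its ends. The formyl group should pull density out of the very pi system that would have to donate into the carbonyl. The forecaster concluded that the bromo member would have the lower barrier and that the gap would come from how much each group depletes the chain.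

The level is ωB97M-V/def2-TZVP//B3LYP-D3(BJ)/def2-SVP in the gas phase, the energies are given in electronic energy and a barrier is counted from the separated molecules, unless something else is named. The members are compared by their exo transition states, and the endo ones are left out. The blind forecast that the bromo member would have the lower barrier does not hold: the barrier in electronic energy above the separated molecules at ωB97M-V/def2-TZVP//B3LYP-D3(BJ)/def2-SVP in the gas phase for the bromo member, 25.8 kcal/mol, is higher than that for the formyl member, 20.9 kcal/mol. As for the size of the gap, the blind forecast of 2.0 kcal/mol for the gap by which the bromo member would lie below the other, both barriers taken in electronic energy above the separated molecules at ωB97M-V/def2-TZVP//B3LYP-D3(BJ)/def2-SVP in the gas phase, came out 6.9 kcal/mol too large. In the direct comparison, the barrier in electronic energy above the separated molecules at ωB97M-V/def2-TZVP//B3LYP-D3(BJ)/def2-SVP in the gas phase of the formyl member lies 4.9 kcal/mol below that of the bromo member.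

What do the two transition states look like? Bond orders are Wiberg bond orders in the IAO basis and charges are IAO charges, at B3LYP-D3(BJ)/def2-SVP. On their place along the path, the transition state is central in both members. C1 stands beside the varied group, and C1-O3 is the bond to ask about, with C6-C5 at the other end of the chain. In the formyl member, C6-C5 and C1-O3 are about equally far along at the transition state of the formyl member. The evenness of change between these bonds goes by the synchronicity, and the synchronicity at the transition state of the bromo member, 0.90, is smaller than that at the transition state of the formyl member, 0.97. At C1 itself, the charge on C1 at the transition state of the bromo member, -0.13 e, is more negative than that at the transition state of the formyl member, -0.10 e. Across the remaining measures, the two members are about the same in the mean share of their change in bond order that the two forming bonds have made, the charge on C6, the charge on C5 and the charge on O3, all at the transition state.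

The step ends in the ring product, and the reaction energy in electronic energy between the separate, relaxed molecules of the two sides at ωB97M-V/def2-TZVP//B3LYP-D3(BJ)/def2-SVP in the gas phase for the formyl member, -32.4 kcal/mol, is lower than that for the bromo member, -29.4 kcal/mol. Last comes the level of the geometries, where the barrier in electronic energy above the separated molecules at B3LYP-D3(BJ)/def2-SVP in the gas phase for the bromo member, 19.5 kcal/mol, is higher than that for the formyl member, 14.9 kcal/mol.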